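In `CC(C)(C)[CH:6]=[C:8]=O.CC(F)=[C:5]=[O:7]>>C/C(F)=[C:5]1/[C@H:6](C(C)(C)C)[C:8](=O)[O:7]1`, a tert-butyl group and a hydrogen sit on C6, and C6 is doubly bonded to C8, which carries a carbonyl oxygen. In the other ketene, C5 is doubly bonded to O7 and, on its other side, to a carbon that bears a methyl group and a fluorine.

As drawn, from left to right, this step is a [2+2] cycloaddition of two ketenes to a 4-alkylidene beta-lactone (the diketene type).

Which molecules stand on each side? The left side holds two separate molecules, `CC(C)(C)C=C=O` and `CC(F)=C=O`. The right side holds one, `C/C(F)=C1\OC(=O)[C@H]1C(C)(C)C`.

Which bonds are new on the product side? Two bonds form, both between the two ketenes. C6-C5 forms and links the carbon with the tert-butyl group to the carbon that is bonded to O7. C8-O7 forms as well, so a four-membered ring of C5, C6, C8 and O7 closes.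

Which bonds are gone? No link between two atoms is lost. C6-C8 drops to a single bond, and C5-O7 drops to a single bond.

What else does the drawing fix at the ring? C6 is drawn as a stereocentre of one configuration. The double bond outside the ring at C5 is drawn with one geometry, with the methyl group cis to O7 and the fluorine cis to C6.

Both levels are run on one set of geometries, from B3LYP-D3(BJ)/def2-SVP; reaction energies are differences between the separate, relaxed molecules of the two sides; electronic energies in the gas phase are used throughout.

For this step the calculation gives a reaction energy of -43.6 kcal/mol at M06-2X/def2-TZVP and of -45.4 kcal/mol at ωB97M-V/def2-TZVP: a shift of -1.8 kcal/mol.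

Over 134 counted steps of this class, shifts run from -2.5 kcal/mol to -1.3 kcal/mol in eight cases of ten, with a median of -1.9 kcal/mol; this step is among those counted and lies inside that span.

Given a further step of the class, its reaction energy at M06-2X/def2-TZVP less 1.9 kcal/mol stands for the one at ωB97M-V/def2-TZVP, give or take 0.6 kcal/mol, as far as that span reaches from the median; the margin is on the shift between the two levels alone, not on how accurate either level is.

On this step: -43.6 kcal/mol less 1.9 kcal/mol gives -45.5 kcal/mol; the calculation at ωB97M-V/def2-TZVP has -45.4 kcal/mol, a gap of 0.1 kcal/mol, inside the margin.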